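How high is the barrier in this molecule? Turn to the drawing: `[CH2:7]1[CH2:4][N:6]([CH2:3][CH2:5][CH:2]1[OH:1])CC(OC(C)([C@H]1CCC(=CC1)C)C)=O`

The moving part is the six-membered ring, read as C4-C7-C2-C5-C3-N6 and closed by the bond N6-C4. The step is a piperidine ring leaving its chair. C2 carries the hydroxyl oxygen O1 and stands across the ring from N6, while N6 carries a methylene joined to an ester, whose single-bonded oxygen leads to a carbon bearing a pair of methyl groups and then to a methylcyclohexene ring. The chair is the one in which O1 on C2 is equatorial. The energies and geometries stem from OrbMol v2, which is a neural network potential.

The forecaster took a plain saturated carbocycle of the same ring size as the yardstick for the cost of leaving the chair. Putting N6 in place of a carbon seemed to help a little, as N6 had a substituent fewer, its lone pair removed some eclipsing and crowding, and it could flatten and invert easily during the motion. The equatorial hydroxyl on C2 had no axial strain to lose, and the forecaster allowed it only a small torsional cost at the crest. The twist-boat, however, brought C2 and N6 closer across the ring, and the forecaster reasoned that the hydroxyl hydrogen might lean towards the lone pair on N6 in a weak, strained internal hydrogen bond, helping the end state and doing little for the crest. The ester-bearing arm on N6 was taken to swing out of the way, and the cyclohexene and its neighbouring dimethyl carbon were judged too remote to matter. The forecaster therefore committed to a barrier a little below that of the carbocycle and a somewhat lowered endpoint.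

A chair lies at the start and a twist-boat at the end. Gas-phase electronic energy is meant, counted from the first minimum. The ring crosses a saddle point 5.4 kcal/mol above the start. One starting conformer stands behind the barrier. The guess for the barrier, 9.8 kcal/mol, turned out 4.4 kcal/mol too high. The potential imitates ωB97M-V in def2-TZVPD. The second minimum sits 1.7 kcal/mol above the first. The forecast of 4.6 kcal/mol for the end minus the start came out 2.9 kcal/mol too high. That second minimum holds a barrier of 3.7 kcal/mol for the way back. The total pucker of the ring reads 0.57 Å in the transition structure, against 0.53 Å in the chair and 0.78 Å in the twist-boat. The total of the bond angles around N6 is about 355° in the chair, 354° in the transition state and about 345° in the twist-boat. This is the first leg of a ring inversion; the way on to the other chair was not computed.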